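Take two aldehydes that differ in one group and nothing else: `COC(OC)[CH:6]=[O:3]` carries a dimethoxymethyl group on C6, and `FC(F)[CH:6]=[O:3]` carries a difluoromethyl group on C6. Their partner is the same in both cases, the diene `Cl[c:5]1o[cH:9][cH:7][cH:4]1`. Where does the change sit relative to the reacting atoms? You can read that straight from the reaction as drawn, here for the dimethoxymethyl member: `Cl[c:5]1o[cH:9][cH:7][cH:4]1.COC(OC)[CH:6]=[O:3]>>COC(OC)[C@H:6]1[C@@H:9]2O[C@@:5](Cl)([CH:4]=[CH:7]2)[O:3]1`. And here is the difluoromethyl member: `Cl[c:5]1o[cH:9][cH:7][cH:4]1.FC(F)[CH:6]=[O:3]>>FC(F)[C@@H:6]1[C@H:9]2O[C@:5](Cl)([CH:4]=[CH:7]2)[O:3]1`. In each, C9-C6 forms and C5-O3 forms, two new bonds that join the aldehyde to the diene at C9 and C5. C6-O3 drops to a single bond, C9-C7 and C4-C5 drop to single bonds, and C7-C4 rises to a double bond. Look at C6 again: it gains a bond, and the varied group stands directly on it. The change sits on a reacting atom, then.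

That leaves you with open questions. What does the swap do to the barrier? How does C9-C6, the bond at the changed carbon, stand against C5-O3? Where on the path does the transition state lie, how do the charges on the reacting atoms compare, and where does the step end?

Take the barrier now, with one convention in place: unless the sentence names something else, read every energy as electronic energy at ωB97M-V/def2-TZVP on geometries from B3LYP-D3(BJ)/def2-SVP in the gas phase and every barrier as measured from the separated molecules. In the calculation, from the difluoromethyl member to the dimethoxymethyl member the barrier in electronic energy above the separated molecules at ωB97M-V/def2-TZVP//B3LYP-D3(BJ)/def2-SVP in the gas phase goes up by 2.9 kcal/mol, from 16.7 kcal/mol to 19.6 kcal/mol.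

Now look inside each transition state. Talk of bond progress needs its own convention: the bond orders are of Wiberg's kind, in the IAO basis and the charges are IAO charges, at B3LYP-D3(BJ)/def2-SVP. C6 carries the group, and the bond to ask about now is C9-C6, set against C5-O3. C9-C6 is further along than C5-O3 at the transition state of the dimethoxymethyl member. Turn to the other aldehyde: at the transition state of the difluoromethyl member, C9-C6 is further along than C5-O3.

Where on the path do you stand at that point? The transition state is central in both members.

And what of the mean progress of the two new bonds, the charges on C9, C5, C6 and O3, and how evenly the bonds change? The two members are about the same in the mean share of their change in bond order that the two forming bonds have made, the charge on C9, the charge on C5, the charge on C6, the charge on O3 and the synchronicity, all at the transition state.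

Now, where does the step end? The reaction energy in electronic energy between the separate, relaxed molecules of the two sides at ωB97M-V/def2-TZVP//B3LYP-D3(BJ)/def2-SVP in the gas phase for the difluoromethyl member, -6.2 kcal/mol, is lower than that for the dimethoxymethyl member, -4.7 kcal/mol.

A second pair of barriers remains for you to set beside the first. The barrier in electronic energy above the separated molecules at B3LYP-D3(BJ)/def2-SVP in the gas phase for the dimethoxymethyl member, 18.0 kcal/mol, is higher than that for the difluoromethyl member, 14.5 kcal/mol.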